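`C1C[C:8](=[O+:1][O-:7])C1.N#CC1([SH:9])CC1`

Let us begin with what stays the same in both reactions. You have the same cyclobutane partner, `C1C[C:8](=[O+:1][O-:7])C1`, whose ring carbon C8 carries O1, and O1 carries O7, the oxygen drawn with the negative charge. You also have a thiol on a cyclopropane ring, with S9 and its hydrogen H9 on one ring carbon. Here is the reaction for the cyano member: `C1C[C:8](=[O+:1][O-:7])C1.N#CC1([SH:9])CC1>>N#CC1([S:9][C:8]2([O:1][OH:7])CCC2)CC1`. What has to happen? C8-S9 forms, O7-H9 forms and S9-H9 breaks, in the same step. C8-O1 drops to a single bond, and C8 ends up holding S9 and the chain of O1, O7 and H9.

What is changed? Only the group on the ring carbon that holds S9: a cyano group in one member, a methoxymethyl group in the other. That ring carbon is bonded to S9, which gains one bond and loses another, so the group sits on a neighbour of a reacting atom and on no reacting atom itself. What does this change do to the barrier? And which of the bonds around S9 responds?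

For the energies, energies are given in electronic energy at ωB97M-V/def2-TZVP//B3LYP-D3(BJ)/def2-SVP in the gas phase and a barrier is counted from the separated molecules, unless something else is named. From the methoxymethyl member to the cyano member the barrier in electronic energy above the separated molecules at ωB97M-V/def2-TZVP//B3LYP-D3(BJ)/def2-SVP in the gas phase goes down by 3.4 kcal/mol, from -7.2 kcal/mol to -10.6 kcal/mol.

Now turn to the two transition states; there, charges are IAO charges and bond orders are Wiberg bond orders in the IAO basis, at B3LYP-D3(BJ)/def2-SVP. The transition state is early in both members. Start at S9. How long is the bond that must break? S9-H9 at the transition state of the methoxymethyl member, 1.49 Å, is shorter than that bond at the transition state of the cyano member, 1.56 Å. Where does H9 go? To O7, so how long is the new O7-H9 bond? O7-H9 at the transition state of the cyano member, 1.32 Å, is shorter than that bond at the transition state of the methoxymethyl member, 1.48 Å. And the other new bond at S9, the one to the ring carbon? C8-S9 at the transition state of the methoxymethyl member, 2.77 Å, is shorter than that bond at the transition state of the cyano member, 2.96 Å.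

What charges sit on the reacting atoms? The charge on S9 at the transition state of the methoxymethyl member, -0.16 e, is more positive than that at the transition state of the cyano member, -0.21 e. The charge on O7 at the transition state of the cyano member, -0.39 e, is more positive than that at the transition state of the methoxymethyl member, -0.43 e, and the charge on C8 at the transition state of the methoxymethyl member, 0.35 e, and that at the transition state of the cyano member, 0.36 e, are about the same.

How evenly do the bonds change within each member? O7-H9 and S9-H9 are about equally far along at the transition state of the methoxymethyl member, and at the transition state of the methoxymethyl member, S9-H9 and C8-S9 are about equally far along. At the transition state of the cyano member, O7-H9 and S9-H9 are about equally far along.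

Where does the step end? The reaction energy in electronic energy between the separate, relaxed molecules of the two sides at ωB97M-V/def2-TZVP//B3LYP-D3(BJ)/def2-SVP in the gas phase for the methoxymethyl member, -52.1 kcal/mol, and that for the cyano member, -51.4 kcal/mol, are about the same.

Does the barrier here go along with the S9-H9 distance at the transition state?

In this pair the lower barrier in electronic energy above the separated molecules at ωB97M-V/def2-TZVP//B3LYP-D3(BJ)/def2-SVP in the gas phase goes with the longer S9-H9 distance at the transition state.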